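`C=[C:6]1[O:7][CH:8](O)[O:9]1`

Both reactions start from a four-membered ring made of C6, O7, C8 and O9, with an exocyclic methylene group on C6. In both, C8-O9 breaks and C6-O7 breaks, and the ring falls apart into two molecules. One of them is `C=[C:6]=[O:9]` in either case, built from C6 and O9.

What is changed? Only the group on C8. In `C=[C:6]1[O:7][CH:8](O)[O:9]1` that carbon bears a hydroxy group, in `C=[C:6]1[O:7][CH2:8][O:9]1` a hydrogen in its place. C8 is itself a reacting atom: it gives up its bond to O9 and keeps O7, leaving as `O=CO` or as `C=O`. C6 sits across the ring from the changed position.

How high is each barrier, and what does the exchange do to it? On the convention, what follows is electronic energy at ωB97M-V/def2-TZVP on geometries from B3LYP-D3(BJ)/def2-SVP in the gas phase wherever nothing else is named, with each barrier counted from the minimum at the reactant end of the path. In the calculation, going from the hydrogen member to the hydroxy member lowers the barrier in electronic energy above the minimum at the reactant end of the path at ωB97M-V/def2-TZVP//B3LYP-D3(BJ)/def2-SVP in the gas phase by 16.8 kcal/mol, from 46.2 kcal/mol to 29.4 kcal/mol.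

Where does each step end? Computed for the two ends of the path, the reaction energy in electronic energy between the minima at the two ends of the path at ωB97M-V/def2-TZVP//B3LYP-D3(BJ)/def2-SVP in the gas phase for the hydroxy member, -12.3 kcal/mol, is lower than that for the hydrogen member, -1.0 kcal/mol.

What does each transition state look like? The reacting atoms form a ring of four atoms in both members. A word on the measure: by bond order is meant the Wiberg bond order in the IAO basis, at B3LYP-D3(BJ)/def2-SVP.

The changed group stands on C8. The bond to ask about next is C8-O9. According to the bond orders, the share of its change in bond order that C8-O9 has made at the transition state of the hydrogen member, 56%, is smaller than that at the transition state of the hydroxy member, 72%.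

Then comes the bond on the far side of the ring, C6-O7. For this one, the share of its change in bond order that C6-O7 has made at the transition state of the hydrogen member, 15%, is smaller than that at the transition state of the hydroxy member, 34%.

Which of the two bonds has come further within each member? For the hydroxy case, at the transition state of the hydroxy member, C8-O9 is further along than C6-O7. For the hydrogen case, at the transition state of the hydrogen member, C6-O7 is less advanced than C8-O9.

How evenly do the two bonds change? The analysis finds that the synchronicity at the transition state of the hydroxy member, 0.63, is larger than that at the transition state of the hydrogen member, 0.42.

How far along the path does each saddle point lie? On the average of both bonds, the mean share of their change in bond order that the two breaking bonds have made at the transition state of the hydroxy member, 53%, is larger than that at the transition state of the hydrogen member, 36%. By this measure the transition state of the hydroxy member is central, and the transition state of the hydrogen member is early.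

Does the share that C6-O7 has made go along with the barrier in this pair?

In this pair the lower barrier in electronic energy above the minimum at the reactant end of the path at ωB97M-V/def2-TZVP//B3LYP-D3(BJ)/def2-SVP in the gas phase goes with the larger share of its change in bond order that C6-O7 has made at the transition state.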